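`c1ncc([C@@](O)(c2cc[c:6]([c:7](-[c:4]3[cH:8]ccc4[c:2]3nccc4)[cH:3]2)[C:5]#N)C#Cc2ccc(cc2)C#N)n1C`

A benzene ring and a quinoline share one single bond, C7-C4, and that is `c1ncc([C@@](O)(c2cc[c:6]([c:7](-[c:4]3[cH:8]ccc4[c:2]3nccc4)[cH:3]2)[C:5]#N)C#Cc2ccc(cc2)C#N)n1C`, molecule A. In `C(F)(F)(F)C[O:10][c:14]1[c:16]([c:11]2c(s1)ccc[cH:13]2)-[c:17]1[cH:18]ccc[c:9]1[C:12]#N`, molecule B, a benzene ring and a benzothiophene share the single bond C17-C16. Each shows the passage of two joined aromatic rings through a common plane. I start by sorting the drawings into what matters at the axis and what sits away from it. Both geometries and energies were obtained with OrbMol v2, a neural network potential. In molecule A the benzene ring also carries, one atom beyond C3, a carbon with a hydroxyl group, a methylimidazole and an alkyne that leads to a cyanophenyl ring. I set that far group aside for now. In molecule B the ether oxygen leads on to a trifluoroethyl group.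

Now I read the four neighbours of each axis. Next to the axis of molecule A, C3 bears a hydrogen, C6 bears a cyano group, C8 bears a hydrogen and C2 belongs to a fused ring. Of the four atoms beside the axis of molecule B, C9 bears a cyano group, C18 bears a hydrogen, C14 bears an ether oxygen and C11 belongs to a fused ring. I put the two lists side by side. Each axis joins a cyano-bearing benzene ring to a fused ring system, and each benzene ring has a hydrogen-bearing carbon on its other flank. The lists part at one position: C8 in molecule A, C14 in molecule B.

Next I turn each bond in my head and pair up the neighbours. Going through the plane brings C6 of molecule A past C8 and C3 past C2. At the transition state C9 of molecule B faces C11 and C18 faces C14. I notice that the cyano group meets a different partner in each molecule. I also notice that the ether oxygen of molecule B has to get past a ring hydrogen.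

How far does each ring pair turn? The twist about C7-C4 of molecule A goes from about 50° in the form it leaves to 2° in the transition state and to about 50° in the form it reaches. Where C6 of molecule A passes C8, the nearest approach is C5···H8 at 2.06 Å. In the form it leaves the angle between the two ring planes of molecule B is about 60°, at the saddle point 6°, in the form it reaches about 60°. The potential approximates ωB97M-V in def2-TZVPD. I stay with molecule B and look at its tight spots. Where C9 of molecule B passes C11, C12···H13 closes to 2.09 Å in the transition structure. Where C18 of molecule B passes C14, the nearest approach is H18···O10 at 1.90 Å. I check what the axis itself does. C17-C16 of molecule B reads 1.51 Å at the saddle, against 1.48 Å in the form it leaves and 1.48 Å in the form it reaches. At the saddle point the angle C17-C16-C11 of molecule B comes to 131°; it is 125° in the form it leaves and 125° in the form it reaches.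

Now I turn to the energies. Counting starts at the starting form, in gas-phase electronic energy. The path of molecule A passes through a saddle point 9.7 kcal/mol above the start for molecule A. One starting conformer of each molecule was followed. The second minimum of molecule A sits 2.0 kcal/mol above the first. Each molecule has one located saddle point here, and others may exist. I turn to the other path and read a climb of 20.1 kcal/mol to the saddle point for molecule B. End minus start of molecule B comes to 0.0 kcal/mol, and the two count as level. From molecule A to molecule B the barrier goes up by 10.4 kcal/mol. I look again at both drawings, and I see a quinoline in one, a benzothiophene in the other, and different groups away from the axis. These are different molecules, so a gap in barrier need not come from the axis alone.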